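`CN([C@@H]1CN(C(N2CC[C@H](C2)[N:1](C)[CH:7]2[CH2:6][CH2:8][N:9]([C:3]([CH3:5])=O)[CH2:4][CH2:2]2)=O)CC1)C(c1ccc(-c2ccc(C(F)(F)F)cc2)cc1)=O`

This molecule is a chain of rings. A benzene ring carrying a trifluoromethyl group is bonded directly to another benzene ring, whose amide links through a methylated nitrogen to a pyrrolidine. A urea joins that pyrrolidine to another pyrrolidine, and a methylated amine nitrogen, N1, links this last ring to C7 of an acetylated piperidine.

`CN([C@@H]1CN(C(N2CC[C@H](C2)[N:1](C)[CH:7]2[CH2:6][CH2:8][N:9]([C:3]([CH3:5])=O)[CH2:4][CH2:2]2)=O)CC1)C(c1ccc(-c2ccc(C(F)(F)F)cc2)cc1)=O`

The motion sits in the piperidine, C4-C2-C7-C6-C8-N9, whose N9 holds the acetyl group through C3. What happens here is a piperidine ring moving out of its chair. The chair is the one in which N1 on C7 is axial. The origin of the coordinates and energies is the neural network potential OrbMol v2. The two minima are a chair and a boat-like form. Whether this chair is the lower of the ring's two chairs was not computed.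

The forecaster read the acetyl group on N9 as making that nitrogen flat, its lone pair delocalised into C3, and reasoned that this removed some torsional strain around N9 and let the amide segment sit in the flattened part of the ring on the way over. The axial N1 seemed to matter more: its methyl group and large pyrrolidine substituent pressed on the axial hydrogens at C4 and C8, which raised the starting chair. Moving to a twist-boat, the forecaster reasoned, let N1 swing to a pseudo-equatorial or isoclinal position and relieved those contacts, offsetting part of the usual eclipsing and flagpole penalty. Both the barrier and the end energy were therefore placed below ordinary cyclohexane-type values. The acetyl methyl C5 and the carbonyl oxygen were judged to press on C4 and C8 without changing much along the path. Some gas-phase dispersion contact between the folded side chain and the ring was allowed to shift the numbers a little.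

Gas-phase electronic energy is meant, measured from the starting form, where nothing else is named. The ring makes a climb of 4.8 kcal/mol in electronic energy to the saddle point, and the step carries a free energy barrier of 4.4 kcal/mol at 298 K (low modes after Grimme). The path was followed from a single starting conformer. The forecast of 9.0 kcal/mol for the barrier in electronic energy was 4.2 kcal/mol too high. The second minimum sits 2.0 kcal/mol above the first in electronic energy. From there the ring faces 2.8 kcal/mol in electronic energy for the reverse step. The free energy of the step at 298 K comes to 1.7 kcal/mol. The guess of 3.5 kcal/mol for the end minus the start in electronic energy proved 1.5 kcal/mol too high. The potential stands in for ωB97M-V in def2-TZVPD. At the saddle point the ring's puckering amplitude comes to 0.58 Å; it is 0.52 Å in the chair and 0.71 Å in the boat-like form. At the saddle point the tilt about C3-N9, counted from flat, comes to about 0°. This is the first leg of a ring inversion; the way on to the other chair was not computed.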